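In `O=[N+]([O-])c1cccc([N:4]=[N+:3]=[N-:5])c1.C[C:7]#[C:8]Br>>C[c:7]1[n:4](-c2cccc([N+](=O)[O-])c2)[n:3][n:5][c:8]1Br`, the azide nitrogen N4 sits on a benzene ring that bears a nitro group meta to the azide, while the alkyne carbons C7 and C8 bear a methyl group and a bromine atom respectively. The step drawn here, read from left to right, is a 1,3-dipolar cycloaddition of an azide to an alkyne. One molecule is an aryl azide, with a chain of three nitrogen atoms running N4, N3, N5. N4 is drawn double-bonded to N3; N3 carries a formal positive charge and is double-bonded to N5; N5, the terminal atom, carries a formal negative charge and has no substituent. The other molecule is a bromoalkyne of three carbon atoms, with C7 and C8 joined by a triple bond. The two ends of the azide chain are the nitrogen atoms that react, and N3 between them takes up no new bond. Two bonds form: N4-C7 joins the aryl-bearing nitrogen to the methyl-bearing carbon, and N5-C8 joins the terminal nitrogen to the bromine-bearing carbon. The N3-N5 link, drawn double, and the C7-C8 link, drawn triple, become bonds of a new five-membered ring, which is drawn aromatic and carries no formal charge. Measured from the separated molecules, the two barriers share one level, B3LYP-D3(BJ)/def2-SVP in the gas phase, which also gave geometries and harmonic frequencies; in this class two molecules meet at the saddle point. The zero-point energy is the vibrational energy left at absolute zero; the saddle point's share less the starting point's is added to the electronic barrier. For this step the calculation gives 15.5 kcal/mol in electronic energy and 16.1 kcal/mol with zero-point energy: its correction is +0.6 kcal/mol. +0.7 kcal/mol is the median correction over 177 of the class's steps, and +0.5 kcal/mol to +0.9 kcal/mol holds four in five of them; the step told here lies inside that range. With 0.7 kcal/mol added, the electronic barrier met the barrier with zero-point energy within 0.2 kcal/mol in at least four of five counted steps; the same serves for a further step of the class. Here: 15.5 kcal/mol plus 0.7 kcal/mol makes 16.2 kcal/mol, against 16.1 kcal/mol computed: 0.1 kcal/mol apart, inside the margin.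

How often such an estimate holds was counted on some computed cases of the class; for further cases it may hold less often.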